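`c1(nc(nc2c1cc(Cl)cc2)N([C:1]([O:2][C:3]([CH3:8])(C)C)=[O:5])[C@@H](C)C(C)C)O`

How high is the barrier for this step, and where does H8 stand at the saddle point: `c1(nc(nc2c1cc(Cl)cc2)N([C:1]([O:2][C:3]([CH3:8])(C)C)=[O:5])[C@@H](C)C(C)C)O>>c1c(Cl)cc2c(c1)nc(nc2O)N([C@@H](C)C(C)C)[C:1](=[O:2])[OH:5].C[C:3](=[CH2:8])C`?

The forecaster thought that O5 would pull H8 from C8 while O2-C3 would break, all in one step. Let us read the drawing slowly before we go on with that thought. In the reactant, C1 bears O5 by a double bond and O2 by a single bond. O2 is joined to C3, which carries three methyl groups. C8 is one of those methyl carbons, and H8 is bonded to it. The nitrogen on C1 bears the ring system and a branched alkyl group. The reaction is a loss of isobutene from a tert-butyl carbamate. As drawn, O5-H8 forms, while O2-C3 and C8-H8 break. C1-O5 drops to a single bond, and C1-O2 and C3-C8 each rise to a double bond.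

Now back to the forecaster. The forecaster reasoned that O2-C3 cleavage would run well ahead of the rest. It argued that the methyl groups would stabilize a large positive charge on C3. The forecaster expected the carbamate unit to take up the negative charge. It pictured the transition state as a tight ion pair. The forecaster judged that the quinazoline ring would draw the nitrogen lone pair away from the carbonyl. It reasoned that the carbamate would then be a better leaving group with a weaker base at its carbonyl oxygen. It expected these two effects to largely offset each other. The forecaster reasoned that nothing would stabilize the charge separation in the gas phase, and it concluded that this would show in the barrier. The forecaster reasoned that a rather acidic methyl hydrogen would pass to a basic oxygen late. It expected the hydrogen transfer to stay behind the heavy-atom cleavage, so H8 should stay slightly closer to C8 than to O5.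

Now to the calculation. A neural network potential named OrbMol v2 provided geometries and energies. The potential imitates ωB97M-V/def2-TZVPD. The electronic energies were corrected by a small network trained on similar steps at the potential's target DFT level. Counting starts at the minimum at the start of the path, with gas-phase electronic energy. The climb comes out as a barrier of 42.7 kcal/mol. The blind guess of 37.0 kcal/mol for the barrier lies 5.7 kcal/mol under the calculated value. The step as a whole carries a 13.7 kcal/mol reaction energy, between the two end minima, the products lying together as one complex. The path began from a single starting conformer.

Next comes the geometry. Begin at the tertiary carbon, where the calculation shows O2-C3 measuring 1.46 Å at the start of the path and an O2-C3 distance of 2.15 Å at the saddle point. GFN2-xTB provided the bond orders, of Wiberg's kind. The same carbon shows a bond order of 0.21 for O2-C3 in the transition structure and a bond order of 1.38 for C3-C8. Around C1 the picture shows a bond order of 1.34 for C1-O5 and a bond order of 1.47 for C1-O2.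

That leaves the hydrogen, which was your second question. Its carbon side shows C8-H8 of length 1.09 Å at the start of the path and a C8-H8 distance of 1.28 Å at the saddle. The forecast of 1.28 Å for C8-H8 is exactly the calculated value. The same bond carries a bond order of 0.51 for C8-H8. The oxygen side carries a bond order of 0.31 for O5-H8. The optimised structures give O5-H8 of length 0.98 Å at the path's product end and an O5-H8 distance of 1.36 Å in the transition state. The forecast of 1.36 Å for O5-H8 is exactly the calculated value. The electronic energies hold no zero-point energy, and a hydrogen moves in this step.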